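`CC(=O)[CH:3]=[N+:8]=[N-:1].CS(=O)(=O)/[CH:4]=[CH:2]/C`

How high is the barrier when this diazo compound adds across this alkene, and which bonds change on the way?

Start with the ring that the reacting atoms form at the saddle point of this step: five atoms, C3, N8, N1, C2 and C4, in the reaction `CC(=O)[CH:3]=[N+:8]=[N-:1].CS(=O)(=O)/[CH:4]=[CH:2]/C>>CC(=O)[C@@H:3]1[N:8]=[N:1][C@H:2](C)[C@H:4]1S(C)(=O)=O`. In that transition state, the carbonyl of the acetyl group is s-cis to the reacting C3-N8 double bond.

Now take the two reactants in turn. One is a diazo compound: C3 carries a hydrogen and an acetyl group and is doubly bonded to N8, which is doubly bonded to the terminal atom N1. As drawn, N8 bears a formal positive charge and N1 a formal negative charge. The other reactant is an alkene with a double bond between C4 and C2. C4 carries a methylsulfonyl group, C2 carries a methyl group, and these two groups stand trans across the double bond as drawn.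

Next, read the arrow. The chain C3, N8, N1 has two ends, and the alkene has two carbons to meet them. The product shows how they pair: C3 bonds to C4, and N1 bonds to C2. So the carbon with the acetyl group stands next to the carbon with the sulfonyl group, and the carbon with the methyl group stands on nitrogen.

In bond terms, C3-C4 forms, and N1-C2 forms in the same step. C3-N8 drops to a single bond, and C4-C2 drops to a single bond. N8-N1 is drawn double on both sides of the arrow. The drawn product is a five-membered ring closed by the two new bonds, and it carries no formal charges. C3, C2 and C4 are stereocentres in that ring, each with one hydrogen.

How high, then, is the barrier to this step?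

Each number in a solvent rests on single points at the gas-phase geometries, in electronic energy at B3LYP-D3(BJ)/def2-SVP, and is set against the gas phase; the barrier is counted from the complex of the two partners; up to 0.5 kcal/mol counts as about the same.

The calculation gives a barrier of 21.7 kcal/mol in the gas phase.

With the conductor-like model, acetonitrile lowers the barrier by 1.0 kcal/mol; toluene lowers it by 0.5 kcal/mol: the second counts as about the same as in the gas phase.

With SMD, acetonitrile lowers the barrier by 1.8 kcal/mol; toluene lowers it by 0.9 kcal/mol.

Between the conductor-like model and SMD the barrier differs most for acetonitrile: by 0.8 kcal/mol, SMD's being the lower.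

The charges are IAO charges.

The labelled atoms are C3, N8 and N1 of the diazo unit and C4 and C2 of the alkene; C3-C4 and N1-C2 form, and C3-N8 and C4-C2 each drop to a single bond.

Signs aside, the labelled atoms bear 0.26 e less charge at the transition state than at the reactant end of the path.

Take 100 steps computed alike whose labelled atoms bear over 0.10 e less charge, signs aside, at the transition state: acetonitrile in the conductor-like model lowers the barrier in 31 of them, leaves it about the same in 36 and raises it in 33; this step is among the 31 with the lower barrier; in SMD acetonitrile lowers this step's barrier.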